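`[CH:8]#[N+:1][NH-:4].C/[CH:3]=[CH:5]/CO>>C[C@H:3]1[CH:8]=[N:1][NH:4][C@@H:5]1CO`

`[CH:8]#[N+:1][NH-:4].C/[CH:3]=[CH:5]/C>>C[C@@H:3]1[CH:8]=[N:1][NH:4][C@H:5]1C`

The two reactions drawn here belong to one class: read from left to right, each is a 1,3-dipolar cycloaddition of a nitrile imine to an alkene.

The one change between the two drawings stands on C5 of the alkene: the hydroxymethyl member carries a hydroxymethyl group there, the methyl member a methyl group. C5 is itself a reacting atom, and the changed group sits directly on it. The rest of each drawing is common to both members. In the nitrile imine, C8 bears one hydrogen and a triple bond to N1, which has the formal positive charge; N4, bonded to N1, bears one hydrogen and the formal negative charge. The alkene has its double bond between C3 and C5, with a methyl group on C3. Two bonds form, C8-C3 and N4-C5. No bond breaks: C3-C5 drops to a single bond, and the triple bond C8-N1 becomes a double bond. Each product is a five-membered ring of C8, N1, N4, C5 and C3, with the methyl group on C3 and the varied group on C5.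

Either member's barrier starts from the separated molecules; the energies in both media rest on the geometries optimised in the gas phase; no lower barrier is named where the two lie within 1.0 kcal/mol; the numbers compared are electronic energies at B3LYP-D3(BJ)/def2-SVP.

In the gas phase, the hydroxymethyl member has a barrier of 4.9 kcal/mol and the methyl member one of 6.6 kcal/mol; the hydroxymethyl member's is the lower by 1.7 kcal/mol.

For the hydroxymethyl member the barrier in a conductor-like polarizable continuum model of acetonitrile is 8.2 kcal/mol, for the methyl member it is 9.4 kcal/mol; between the two lies a gap of 1.2 kcal/mol, the hydroxymethyl member being the lower.

From the gas phase to the conductor-like model of acetonitrile the hydroxymethyl member's barrier moves by +3.3 kcal/mol and the methyl member's by +2.8 kcal/mol; the methyl member's barrier less the hydroxymethyl member's makes a gap of +1.7 kcal/mol before the change and of +1.2 kcal/mol after, a move of 0.5 kcal/mol.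

Across 52 counted pairs of 65 reactions in this class, a single barrier moves by a median of 2.4 kcal/mol, the gap of a pair by a median of 0.4 kcal/mol, signs left aside; eight of ten gaps stay within 1.1 kcal/mol; the order that is called in the gas phase, in 33 pairs, stands in the conductor-like model of acetonitrile in 31, is turned round in none and is too close to call in 2; this pair is among those counted.

With a further pair of the class in view, the gap in the gas phase stands for the gap in the conductor-like model of acetonitrile, give or take 1.1 kcal/mol in eight cases of ten; against a gap's 0.4 kcal/mol, a barrier's own median move is 2.4 kcal/mol: twice as much or more; these numbers are on the change of medium alone, not on how true the continuum model is.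

Worked on this pair: a move of 0.5 kcal/mol, within the allowance of 1.1 kcal/mol; the pair's order holds: the hydroxymethyl member has the lower barrier in the gas phase and in the conductor-like model of acetonitrile.

How often such an estimate holds was counted on some computed cases of the class; for further cases it may hold less often.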